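`[H]/N=C(\C)[C:1](=[CH2:4])[CH:7](N)[OH:3]`

The bonds that have to be made and broken run between the labelled atoms C1, O3, C4 and C7 of this step: `[H]/N=C(\C)[C:1](=[CH2:4])[CH:7](N)[OH:3]>>[H]/N=C(\C)[C:1]1([OH:3])[CH2:4][CH:7]1N`. The steps classed with this one are steps that start from one molecule, taken from a public data set and computed anew; they share one pattern of bonds with it: a carbon-carbon bond forms, a carbon-oxygen bond forms, a carbon-oxygen bond breaks and a carbon-carbon double bond becomes a single bond. The class takes in which changing bonds share an atom and leaves out all else in a structure; in size the members go up to 10 non-hydrogen atoms. The reactant is an open-chain molecule with no ring. C1 carries the terminal methylene carbon C4 through a double bond, and it is also bonded to C7 and to an imine carbon. That imine carbon bears a methyl group and a double bond to a nitrogen with one hydrogen. C7 bears an amino group, the hydroxyl oxygen O3 and one hydrogen. In the step C7-O3 breaks and C1-O3 forms. C7-C4 forms, and C1-C4 drops to a single bond. At the saddle point the reacting atoms C1, C4, C7 and O3 form a ring of four atoms. The product `[H]/N=C(\C)[C:1]1([OH:3])[CH2:4][CH:7]1N` holds a new three-membered carbon ring of C1, C4 and C7, in which C1 bears the hydroxyl group and the imine carbon, C7 the amino group and one hydrogen, and C4 two hydrogens. B3LYP-D3(BJ)/def2-SVP, gas phase, for energies, geometries and harmonic frequencies alike; in this class one molecule passes through the saddle point, and both barriers count from the minimum at the reactant end of the path. At absolute zero the vibrations still hold energy, the zero-point energy; its change up to the saddle point corrects the electronic barrier. This step has an electronic barrier of 60.8 kcal/mol; with zero-point energy it stands at 57.5 kcal/mol: a correction of -3.3 kcal/mol. 120 of this class's steps give a median correction of -2.5 kcal/mol; their middle four fifths span -3.4 kcal/mol to -1.7 kcal/mol; the step told here lies inside that range. A margin of 0.9 kcal/mol around the electronic barrier less 2.5 kcal/mol took in at least four in five of these steps: keep it for a further step. Here: 60.8 kcal/mol less 2.5 kcal/mol leaves 58.3 kcal/mol, against 57.5 kcal/mol computed: 0.8 kcal/mol apart, inside the margin.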